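Bonds first, and the step itself sets them out: `[Rh+2:3]<-1<-2<-3<-4([O:4]C(C(C)(C)C)=[O:5])(<-[cH]5[cH]4[cH]3[cH]1[cH-]25)<-[n:2]1c(nnc(c1-c1cccc[cH:1]1)-c1ccccc1)Cc1cc(C)[nH]n1>>[Rh+2:3]<-1<-2<-3<-4<-5(<-[cH-]6[cH]2[cH]5[cH]4[cH]63)([c:1]2ccccc2-c2c(nnc(Cc3cc(C)[nH]n3)[n:2]21)-c1ccccc1)<-[O:4]=C([OH:5])C(C)(C)C`. By the drawing, Rh3-C1 and H1-O5 form, and C1-H1 breaks. The step is a carbon-hydrogen cleavage at rhodium in which a bound carboxylate takes the hydrogen. Now I read the metal. In the starting complex Rh3 carries cyclopentadienyl and pivalate. N2 of the triazine ring also lends electrons to Rh3. C1 sits on the phenyl ring attached to the triazine carbon beside N2, and H1 sits on C1. O5 is the pivalate oxygen drawn away from the metal. A methylpyrazole hangs from the triazine ring by a methylene link, and I see it touch no metal. Both energies and geometries were computed with a neural network potential, OrbMol v2. The whole is a cation with one charge, taken without a counterion. Opening the carboxylate chelate comes before this step and is not in the barrier.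

The drawing leaves me questions. How far is C1 from Rh3 as the step begins? At the start C1 is within reach of Rh3, a contact that is not drawn. Before the step Rh3-C1 is 2.53 Å, at the transition state 2.21 Å, after the step 2.02 Å. Where is the hydrogen at the saddle point? C1-H1 is 1.08 Å before the step and 1.27 Å at the transition state. H1-O5 passes from 1.41 Å at the saddle to 0.98 Å after the step. What line does it travel? The angle C1-H1-O5 is 158° at the saddle. Does Rh3 keep its other contacts? At the transition state Rh3-O4 comes to 2.07 Å; it is 2.03 Å before the step and 2.14 Å after the step. Rh3-N2 is 2.13 Å at all three points. After the step, O5 carries the former H1, the pivalic acid stays on Rh3 through O4, and C1 and N2 sit in one ring with the metal. The angle N2-Rh3-C1 runs from 79° at the saddle to 78° after the step.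

OrbMol v2 approximates ωB97M-V/def2-TZVPD; a small network taught at this level on like steps corrected the electronic energies. What does the climb cost? The measure is gas-phase electronic energy, from the starting form. I read an 8.5 kcal/mol barrier. One starting conformer lies behind the barrier. The end lies 11.0 kcal/mol below the start. Zero-point energy is not part of the electronic energies, while a hydrogen moves in this step. The earlier and later steps of the cycle were not computed.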